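What sits on the atoms that react, and what can the drawn structures alone tell us? The step as drawn is `O=C1CC[N+:9](=[CH2:4])[N-:3]1.Fc1cccc([C:6]#[CH:8])c1>>O=C1CC[N:9]2[CH2:4][CH:8]=[C:6](c3cccc(F)c3)[N:3]12`. In the dipole, a five-membered ring holds N3 and N9 side by side. N3 carries the formal negative charge and is bonded to the ring carbonyl carbon. N9 carries the formal positive charge and is double-bonded to the methylene carbon C4. In the alkyne, C6 bears the fluorophenyl ring and C8 bears the terminal hydrogen. C4-C8 and N3-C6 are new bonds, and C4-N9 drops to a single bond. The product holds two five-membered rings.

The step drawn here, read from left to right, is a 1,3-dipolar cycloaddition of an azomethine imine to an alkyne.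

How high should the barrier be? From the structures one would expect the carbonyl next to N3 to stabilise its negative charge. The forecaster reasoned that this should temper the reactivity of the dipole and raise the barrier. And the energy of the step? The forecaster argued that two strong sigma bonds replace one pi bond of the alkyne and the weak pi system of the dipole. It expected a highly exothermic step. A conjugated double bond tied to the aryl ring should add to that.

Before any number can test this, what is being counted, and from where? Energies are given in electronic energy at ωB97M-V/def2-TZVP//B3LYP-D3(BJ)/def2-SVP in the gas phase and a barrier is counted from the separated molecules, unless something else is named.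

How high is the saddle point, then? The calculation finds a barrier that comes to 9.0 kcal/mol in electronic energy above the separated molecules at ωB97M-V/def2-TZVP//B3LYP-D3(BJ)/def2-SVP in the gas phase. The blind forecast of 18.0 kcal/mol for the barrier in electronic energy above the separated molecules at ωB97M-V/def2-TZVP//B3LYP-D3(BJ)/def2-SVP in the gas phase proved 9.0 kcal/mol too high.

But is that the only number to ask for? Zero-point energy is the obvious thing to check, and with it one reads a barrier that comes to 9.7 kcal/mol in electronic energy with zero-point energy above the separated molecules at ωB97M-V/def2-TZVP//B3LYP-D3(BJ)/def2-SVP in the gas phase. Enthalpy brings a barrier that comes to 9.5 kcal/mol in enthalpy above the separated molecules at ωB97M-V/def2-TZVP//B3LYP-D3(BJ)/def2-SVP in the gas phase. Free energy is the next kind to examine, and here the calculation has a barrier that comes to 21.8 kcal/mol in free energy (harmonic, 1 atm) above the separated molecules at ωB97M-V/def2-TZVP//B3LYP-D3(BJ)/def2-SVP in the gas phase.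

Can the soft vibrations be trusted as harmonic? The treatment of low modes after Grimme gives each vibration an entropy between that of a harmonic oscillator and that of a free rotor, closer to the rotor the softer the vibration, while zero-point energy and enthalpy stay harmonic. With those low modes in place, the figure becomes a barrier that comes to 23.2 kcal/mol in free energy (low modes after Grimme, 1 atm) above the separated molecules at ωB97M-V/def2-TZVP//B3LYP-D3(BJ)/def2-SVP in the gas phase.

What does the standard state do? The harmonic treatment now yields a barrier that comes to 19.9 kcal/mol in free energy (harmonic, 1 M) above the separated molecules at ωB97M-V/def2-TZVP//B3LYP-D3(BJ)/def2-SVP in the gas phase. The treatment of low modes after Grimme yields a barrier that comes to 21.3 kcal/mol in free energy (low modes after Grimme, 1 M) above the separated molecules at ωB97M-V/def2-TZVP//B3LYP-D3(BJ)/def2-SVP in the gas phase.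

Where does the step lead? The step has a -58.1 kcal/mol reaction energy in electronic energy between the separate, relaxed molecules of the two sides at ωB97M-V/def2-TZVP//B3LYP-D3(BJ)/def2-SVP in the gas phase. The blind forecast of -54.0 kcal/mol for the reaction energy in electronic energy between the separate, relaxed molecules of the two sides at ωB97M-V/def2-TZVP//B3LYP-D3(BJ)/def2-SVP in the gas phase proved 4.1 kcal/mol too high. The path has a -49.3 kcal/mol reaction energy in electronic energy between the minima at the two ends of the path at ωB97M-V/def2-TZVP//B3LYP-D3(BJ)/def2-SVP in the gas phase. The geometry level has a -49.8 kcal/mol reaction energy in electronic energy between the minima at the two ends of the path at B3LYP-D3(BJ)/def2-SVP in the gas phase.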